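Which bonds have to be made and broken, named by their labels, in `FC(F)(F)[S@:4]([S:7][CH3:2])=[O:9]>>[CH2:2]=[S:7].FC(F)(F)[S:4][OH:9]`?

As drawn, from left to right, this step is a syn elimination of a thiosulfinate over five centres, giving a thiocarbonyl compound and a sulfenic acid.

What is new on the product side, and what is gone? H2-O9 forms. H2-C2 breaks, and S7-S4 breaks, which parts the reactant into two molecules. C2-S7 rises to a double bond, and S4-O9 drops to a single bond.

What is each molecule? The reactant `[CH3:2][S:7][S@:4](=[O:9])C(F)(F)F` has a methyl group on S7, and S7 is joined to S4, which carries O9 by a double bond and also a trifluoromethyl group. On the product side, `[CH2:2]=[S:7]` is thioformaldehyde, a methylene end on S7. The other product, `[OH:9][S:4]C(F)(F)F`, has a hydroxyl group, O9 with the former H2, on S4.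

What sits at the reacting atoms? C2 is the methyl carbon and bears two hydrogens beside H2. S4 is drawn with a defined configuration in the reactant and carries no such mark in the product.

Electronic energies in the gas phase are used throughout; the geometries come from B3LYP-D3(BJ)/def2-SVP and stay the same at both levels; by reaction energy is meant the difference between the separate, relaxed molecules of the two sides.

For this step the calculation gives a reaction energy of 20.4 kcal/mol at M06-2X/def2-TZVP and of 21.4 kcal/mol at ωB97M-V/def2-TZVP: a shift of +1.0 kcal/mol.

Over 83 counted steps of this class, the shift has a median of +1.5 kcal/mol, eight of ten from +0.9 kcal/mol to +2.0 kcal/mol; this step, one of those counted, lies inside that span.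

For a further step of this class, its reaction energy at M06-2X/def2-TZVP plus 1.5 kcal/mol stands for the one at ωB97M-V/def2-TZVP, usually to within 0.6 kcal/mol, that span's farthest reach from its median; the margin is on the shift between the two levels alone, not on how accurate either level is.

For this step the rule yields 20.4 kcal/mol plus 1.5 kcal/mol, that is 21.9 kcal/mol, against 21.4 kcal/mol at ωB97M-V/def2-TZVP, 0.5 kcal/mol away, inside the margin.

How often such an estimate holds was counted on some computed cases of the class; for further cases it may hold less often.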